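`[H]/N=[C:7](/C)[O:5][CH:6]1O[CH:4]1C`

Notes for later: the ring to keep in view is the ring of four reacting atoms at the saddle point, C4, C7, O5 and C6 in that order round it, and the step is `[H]/N=[C:7](/C)[O:5][CH:6]1O[CH:4]1C>>[H]/N=[C:7](/C)[CH:4](C)O[CH:6]=[O:5]`. In this step, as in every member of its class, a carbon-carbon bond forms, a carbon-carbon bond breaks, a carbon-oxygen bond breaks and a carbon-oxygen single bond becomes a double bond; the members are steps that start from one molecule, all from two public data sets and recomputed here. In the steps of one class the same bonds change and the same ones share an atom; the members have at most 10 non-hydrogen atoms.

The reactant is one molecule built around an imine carbon, C7, which carries a methyl group, a nitrogen with one hydrogen on it, and O5. O5 links C7 to C6. C6 belongs to a three-membered ring made of C6, C4 and one unlabelled oxygen, and it bears one hydrogen as well. C4, the other ring carbon, bears one hydrogen and a methyl group. Reading the two drawings against each other, C4-C7 forms, C6-C4 breaks, C7-O5 breaks, and C6-O5 rises to a double bond. The product is an isomer with the three-membered ring gone and a formate ester group in its place: C6 now bears its hydrogen, the double bond to O5 and the oxygen that joins it to C4. C7, still the imine carbon, now bears C4, which carries its methyl group, its hydrogen and that ester oxygen.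

The two barriers are taken from the minimum at the reactant end of the path; one level serves throughout, B3LYP-D3(BJ)/def2-SVP in the gas phase, for geometries and harmonic frequencies too; in this class one molecule passes through the saddle point. To the electronic barrier is added the change in zero-point energy, the energy that a molecule's vibrations keep even at absolute zero. This step has an electronic barrier of 72.1 kcal/mol; with zero-point energy it stands at 68.8 kcal/mol: a correction of -3.3 kcal/mol. Counted over 101 of the class's steps, the correction has a median of -3.2 kcal/mol; the middle four fifths reach from -4.4 kcal/mol to -2.2 kcal/mol; the step told here lies inside that range. On a further step of the class take 3.2 kcal/mol off the electronic barrier and keep a margin of 1.2 kcal/mol: that held in at least four of five counted steps. On this step the rule predicts 68.9 kcal/mol, the calculation finds 68.8 kcal/mol, 0.1 kcal/mol away, inside the margin.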